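Two molecules face each other: `C(n1c2c([nH:9][c:4](c1=O)=[O:8])cc([N+]([O-])=O)c(c2)-n1cccc1)C.C[OH:5]>>C(C)n1c2c([n:9][c:4]([OH:8])c1=O)cc([N+](=O)[O-])c(c2)-n1cccc1.C[OH:5]`. The forecaster pictured the methanol as a bridge between N9 and O8. I stop and read the drawing myself. In the substrate, H9 sits on N9. N9 is bonded to C4, and C4 carries O8 as a carbonyl oxygen. In the methanol, H5 sits on O5. In the products, the former H5 sits on O8 and the former H9 sits on O5. So N9-H9 and H5-O5 break, while O8-H5 and H9-O5 form. C4-O8 falls to a single bond and C4-N9 rises to a double bond. The methanol comes back as methanol, with a different proton on O5. I commit to that reading. In kind, the step is a proton shift from a nitrogen to the oxygen of the carbonyl group beside it, with methanol carrying the proton.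

The forecaster saw the structures, the bonds that change, the method and what was asked, but no number. I ask how high the barrier should be. The forecaster reasoned that the bridge would keep both proton transfers nearly linear. It thought that this would keep the barrier down. It thought the ring carrying the nitro group would make the N9 proton more acidic. It expected the second carbonyl to have the same effect. It also expected both groups to weaken the basicity of O8. The forecaster concluded that these effects would partly offset one another.

Next I ask what the transition state should look like. The forecaster pictured both protons in flight there. It reasoned that the acidic N9 proton should be advanced toward O5. It thought oxygen would bind that proton more firmly than the departing nitrogen. It expected the poorly basic O8 to pull H5 less eagerly. The forecaster argued that the transfer of H5 should be substantially under way all the same. It pictured O5 as a slightly protonated centre sharing both hydrogens.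

I turn to the calculation. The geometries and energies were computed with OrbMol v2, a neural network potential. The potential aims to copy ωB97M-V/def2-TZVPD. A small network taught on like steps at the potential's target DFT level adjusted the electronic energies and left the geometries unchanged. Barriers count from the complex of the two partners, in gas-phase electronic energy.

The climb comes first. The computation gives an activation barrier of 16.5 kcal/mol. The blind guess of 19.0 kcal/mol for the barrier came out 2.5 kcal/mol too high. For the step as a whole I note a 3.9 kcal/mol reaction energy from one end of the path to the other, where the products remain together as one complex. Only one starting conformer and arrangement of the partners was followed.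

Now the geometry. I set the pictures side by side. The bonds that break show N9-H9 measuring 1.02 Å at the reactant end, beside H5-O5 of length 0.97 Å at the path's start. The new bonds show an O8-H5 distance of 0.99 Å in the path's last minimum, beside H9-O5 at 0.97 Å in the path's last minimum. I look at the picture between those two. The computed structure has N9-H9 at 1.41 Å in the transition state and O8-H5 at 1.38 Å in the transition state.

The Wiberg bond orders were taken from GFN2-xTB. On those same two bonds I find N9-H9 with a bond order of 0.29 in the transition state and O8-H5 with a bond order of 0.26. The ring carbon C4 has C4-N9 with a bond order of 1.40 and C4-O8 with a bond order of 1.46. Around O5 I find H9-O5 with a bond order of 0.56 and H5-O5 with a bond order of 0.57.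

Now H9 on its own. The computed structure has an H9-O5 length of 1.13 Å in the transition structure. The guess of 1.17 Å for H9-O5 came out 0.04 Å too long. Then H5, on O5: I read H5-O5 at 1.10 Å in the transition state. The forecast of 1.22 Å for H5-O5 proved 0.12 Å too long. Electronic energies hold no zero-point energy, while a hydrogen moves in this step.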